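A first look takes in `c1c(-c2cc(N)[c:1](nc2C)[O-:5])cccc1.[Br:6][CH2:2]c1ccc(cc1)F>>[CH2:2](c1ccc(cc1)F)[O:5][c:1]1nc(c(-c2ccccc2)cc1N)C.[Br-:6]`. The forecaster pictured O5 attacking C2 opposite Br6, with both bonds changing in one step. The change drawn is a substitution of halide by an aryloxide. The substrate is built on a six-membered ring with one ring nitrogen, and its substituents are a methyl group, a phenyl group, an amino group and the anionic oxygen. O5 is bonded to C1, and C1 lies between the ring nitrogen and the carbon that bears the amino group. In the fluorobenzyl bromide, Br6 is bonded to the methylene carbon C2, and fluorine stands para to that methylene group on the ring. In the product, O5 is bonded to C2 and bromide stands apart as an anion.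

For the barrier, the forecaster reasoned that the oxygen would be a softened nucleophile. It argued that the charge on O5 would be delocalised into the ring nitrogen and the ring system. It thought that the neighbouring amino group would restore a little reactivity. The benzylic ring should stabilise the flattened transition state, and the para fluorine should have little net effect. The forecaster assumed that the partners would be tightly bound, and it reasoned that this binding would raise the barrier. The forecaster judged that the barrier would not vanish as it would for a small alkoxide.

For the geometry, the forecaster reasoned that bromide would be a good leaving group and that the step would be clearly downhill. It reasoned that the transition state should lean early to moderately central. It thought that a benzylic transition state would be somewhat loose. The forecaster expected C2-Br6 to be stretched, and it expected O5-C2 to remain long compared with the product ether.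

Now the calculation. Both geometries and energies come from a neural network potential, OrbMol v2. Barriers start from the complex of both partners, as gas-phase electronic energy, unless said otherwise. The step comes out with a barrier of 12.7 kcal/mol; the blind forecast of 11.0 kcal/mol for the barrier was 1.7 kcal/mol too low. The path was followed from one initial conformer.

Next come the bonds. GFN2-xTB supplied both the charges and the Wiberg bond orders. The two changing bonds carry an O5-C2 bond order of 0.29 in the transition state and a C2-Br6 bond order of 0.47. The ring carbon and its oxygen show a C1-O5 bond order of 1.32. On the charges, the substrate has given up charge at the transition state, and the fluorobenzyl bromide has taken up charge at the saddle point.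

For the breaking bond, the calculation gives a C2-Br6 separation of 1.99 Å at the reactant end of the path and a C2-Br6 distance of 2.46 Å at the transition state. The guess of 2.35 Å for C2-Br6 turned out 0.11 Å too short. The forming bond comes out at an O5-C2 distance of 2.08 Å at the saddle point, beside an O5-C2 separation of 1.43 Å at the path's product end. The blind guess of 2.00 Å for O5-C2 at the saddle proved 0.08 Å too short. The potential approximates ωB97M-V/def2-TZVPD.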